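The reactant end of the path holds two molecules, and no bond joins them. The first is `C/[N+:2]([CH2-:7])=[CH:8]\C`. N2 carries a methyl group and the formal positive charge. C7 is a methylene end with the formal negative charge, joined to N2 by a single bond. C8 is joined to N2 by a double bond, and it bears one hydrogen and a methyl group. C7, N2 and C8 make a chain of three atoms with a carbon at each end. The second molecule is `C[C:9]#[C:3]c1ccco1`. Its triple bond runs between C9 and C3. C9 carries a methyl group, C3 carries a furan ring, and neither of the two has a hydrogen.

Written as one step, the change is `C/[N+:2]([CH2-:7])=[CH:8]\C.C[C:9]#[C:3]c1ccco1>>C[N:2]1[CH2:7][C:9](C)=[C:3](c2ccco2)[C@H:8]1C`. As drawn, from left to right, this step is a 1,3-dipolar cycloaddition of an azomethine ylide to an alkyne.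

Reading the two sides against each other, two bonds form: C8-C3 and C7-C9. So each end of the chain takes one carbon of the triple bond, and the product has a ring of five atoms: N2, C7, C9, C3 and C8, in that order around the ring. In the product C8-N2 drops to a single bond, and C3-C9 is drawn as a double bond inside the ring. N2 keeps its methyl group and the formal charges are gone. The furan ring stays on C3 and the methyl group stays on C9, while C8 is now a stereocentre with its methyl group and one hydrogen.

That leaves the questions about the path itself, and the conventions for its numbers come in here. Unless something else is named, an energy here is an electronic energy at B3LYP-D3(BJ)/def2-SVP in the gas phase and a barrier is counted from the complex of the two partners. Bond orders are Wiberg bond orders in the IAO basis.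

Where on the path does the transition state lie? The transition state lies at 19% of the stretch of the path in which the bonds change. How high is it? The calculation gives a barrier of 1.7 kcal/mol above the complex of the two partners, in electronic energy at B3LYP-D3(BJ)/def2-SVP in the gas phase. Beside that stands a barrier of 2.8 kcal/mol above the complex of the two partners, in electronic energy at ωB97M-V/def2-TZVP//B3LYP-D3(BJ)/def2-SVP in the gas phase. Is the transition state early or late? Judged by how far the bond changes have come at the transition state, 15% on average (under 40% early, over 60% late), the transition state is early; the per cent of the stretch says where it lies on the way, which is another measure. Along the path the bonds change in one stage.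

Now take the two new bonds, C8-C3 and C7-C9: the point at 48% of the stretch of the path in which the bonds change has an electronic energy at B3LYP-D3(BJ)/def2-SVP in the gas phase of 6.6 kcal/mol below the complex of the two partners, with 2.40 Å for C8-C3 (bond order 0.37), 1.97 Å for C7-C9 (0.62). Stay with C8-C3 and C7-C9: the point at 97% of that stretch has an energy of -53.7 kcal/mol, with 1.69 Å for C8-C3 (bond order 0.88), 1.55 Å for C7-C9 (0.97). The path goes on beyond the point at 97% of that stretch: the energy there is still 22.3 kcal/mol above the minimum at the product end of the path. The step has a -76.0 kcal/mol reaction energy between the minima at the two ends of the path, in electronic energy at B3LYP-D3(BJ)/def2-SVP in the gas phase.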